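In the alkyne `[CH:4]#[C:5]Cl` a chlorine sits on C5 and a hydrogen on C4, and in the borane `C[BH:7]C` two methyl groups and the hydrogen H7 sit on B7, three neighbours in all. The whole step as drawn, with labels, is `Cl[C:5]#[CH:4].C[BH:7]C>>C[B:7](C)[C:5](Cl)=[CH2:4]`. The step drawn here, read from left to right, is a hydroboration of an alkyne by a free monomeric borane, boron and hydrogen adding to one side over four centres. Boron goes to the carbon that bears chlorine: the C5-B7 bond forms there. H7 moves across to the other alkyne carbon: the B7-H7 bond breaks and the C4-H7 bond forms. The C5-C4 bond drops from triple to double. The product `[CH2:4]=[C:5](Cl)[B:7](C)C` is an alkene in which C5 now bears chlorine and boron, and C4 bears two hydrogens. Gas phase, electronic energies, barriers from the separated molecules; the geometries come from B3LYP-D3(BJ)/def2-SVP. 8.4 kcal/mol at B3LYP/def2-SVP, 2.4 kcal/mol at B3LYP-D3(BJ)/def2-SVP: this step's barrier moves by -6.0 kcal/mol between the two. The class's own record, 126 steps computed alike: a median move of -6.3 kcal/mol, eight of ten from -8.4 kcal/mol to -5.3 kcal/mol: this step lies inside that span. The barrier at B3LYP-D3(BJ)/def2-SVP of a next step computed alike is estimated by its barrier at B3LYP/def2-SVP with the class's median added, give or take 2.1 kcal/mol: for eight of ten or more of the counted steps the allowance was enough. The bare distance between this step's two barriers is 6.0 kcal/mol; adding the median gives 2.1 kcal/mol and leaves 0.3 kcal/mol: within the allowance. This step belongs to the 126 steps counted.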